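In `C[c:4]1nc[cH:3][n:6][n:8]1.CO[C:1]#[C:2]C>>CO[c:1]1[c:4](C)nc[cH:3][c:2]1C.[N:6]#[N:8]`, the bonds C4-C1 and C3-C2 have to form, and the bonds C4-N8 and N6-C3 have to break. The six-membered ring of `C[c:4]1nc[cH:3][n:6][n:8]1` gives up N6 and N8, which leave as dinitrogen, and C1 and C2 of `C[C:2]#[C:1]OC` take their place between C3 and C4. The methoxy group stays on C1, and the methyl groups stay on C2 and C4. Two things are open. Does anything stop on the way from the two molecules to the two products, and how high is the barrier that has to be crossed?

As drawn, from left to right, this step is a Diels-Alder reaction of a triazine or pyridazine with an alkyne in which dinitrogen leaves in the same kinetic step. From the saddle point the path followed at this level leads down to the aromatic ring and dinitrogen and passes the bicyclic adduct's geometry without stopping at a minimum.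

That leaves the height of the barrier, and one saddle point can be quoted as several numbers. What follows is electronic energy at ωB97M-V/def2-TZVP on geometries from B3LYP-D3(BJ)/def2-SVP in the gas phase wherever nothing else is named, with each barrier counted from the separated molecules. The saddle point comes out with a barrier in electronic energy above the separated molecules at ωB97M-V/def2-TZVP//B3LYP-D3(BJ)/def2-SVP in the gas phase that comes to 25.7 kcal/mol.

What happens to that number when the kind of energy changes? Zero-point energy is the first thing to enter, and the saddle point then carries a barrier in electronic energy with zero-point energy above the separated molecules at ωB97M-V/def2-TZVP//B3LYP-D3(BJ)/def2-SVP in the gas phase that comes to 26.9 kcal/mol. Enthalpy is the next kind, and it brings a barrier in enthalpy above the separated molecules at ωB97M-V/def2-TZVP//B3LYP-D3(BJ)/def2-SVP in the gas phase that comes to 26.0 kcal/mol.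

The harmonic treatment gives a barrier in free energy (harmonic, 1 atm) above the separated molecules at ωB97M-V/def2-TZVP//B3LYP-D3(BJ)/def2-SVP in the gas phase that comes to 41.5 kcal/mol. The treatment of the low modes after Grimme brings a barrier in free energy (low modes after Grimme, 1 atm) above the separated molecules at ωB97M-V/def2-TZVP//B3LYP-D3(BJ)/def2-SVP in the gas phase that comes to 41.1 kcal/mol.

What does the choice of reference do? The standard state is the reference concentration at which each dissolved species is taken to stand when a free energy is quoted. For the molar state the saddle point carries a barrier in free energy (harmonic, 1 M) above the separated molecules at ωB97M-V/def2-TZVP//B3LYP-D3(BJ)/def2-SVP in the gas phase that comes to 39.6 kcal/mol. Its counterpart with the low modes after Grimme is a barrier in free energy (low modes after Grimme, 1 M) above the separated molecules at ωB97M-V/def2-TZVP//B3LYP-D3(BJ)/def2-SVP in the gas phase that comes to 39.2 kcal/mol.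

Does the number depend on the functional and the basis set as well? The geometries can stay as they are while only the energy is evaluated anew. In the calculation, one set of structures, the saddle point and the minima on both sides as optimised at B3LYP-D3(BJ)/def2-SVP, gives a barrier in electronic energy above the separated molecules in the gas phase of 20.9 kcal/mol at B3LYP-D3(BJ)/def2-SVP, 19.9 kcal/mol at B3LYP-D3(BJ)/6-31G(d), 24.5 kcal/mol at B3LYP-D3(BJ)/def2-TZVP, 23.8 kcal/mol at M06-2X/6-311+G(d,p) and 25.7 kcal/mol at ωB97M-V/def2-TZVP. Two of the comparisons keep the functional of the geometries and swap the basis set. From B3LYP-D3(BJ)/def2-SVP to B3LYP-D3(BJ)/6-31G(d)//B3LYP-D3(BJ)/def2-SVP the barrier, counted from the separated molecules, moves by 1.0 kcal/mol, which counts as about the same; both barriers are in electronic energy in the gas phase. From B3LYP-D3(BJ)/def2-SVP to B3LYP-D3(BJ)/def2-TZVP//B3LYP-D3(BJ)/def2-SVP the barrier, counted from the separated molecules, rises by 3.6 kcal/mol; both barriers are in electronic energy in the gas phase. The third swaps the functional as well. From B3LYP-D3(BJ)/def2-SVP to M06-2X/6-311+G(d,p)//B3LYP-D3(BJ)/def2-SVP the barrier, counted from the separated molecules, rises by 2.9 kcal/mol; both barriers are in electronic energy in the gas phase.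

Where does the step lead? The path has a -96.8 kcal/mol reaction energy in electronic energy between the minima at the two ends of the path at B3LYP-D3(BJ)/def2-SVP in the gas phase. It also has a -101.9 kcal/mol reaction energy in electronic energy between the minima at the two ends of the path at ωB97M-V/def2-TZVP//B3LYP-D3(BJ)/def2-SVP in the gas phase.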